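`C[N:1]=[N+:6]=[N-:9].O=[N+]([O-])c1cccc([C:3]#[CH:7])c1`

Start with what sits on the reacting atoms. The azide carries a methyl group on N1, the nitrogen at one end of its chain. N6 is the middle nitrogen, with the formal plus charge, and N9 at the other end has no substituent and holds the formal minus charge. On the alkyne, C7 bears a hydrogen and C3 bears a benzene ring. That ring has a nitro group, with one ring carbon between the carbon bonded to C3 and the carbon bearing the nitro group.

Drawn in full, the step is `C[N:1]=[N+:6]=[N-:9].O=[N+]([O-])c1cccc([C:3]#[CH:7])c1>>C[n:1]1[n:6][n:9][cH:7][c:3]1-c1cccc([N+](=O)[O-])c1`. The step drawn here, read from left to right, is a 1,3-dipolar cycloaddition of an azide to an alkyne.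

Reading the product side: two bonds form, N1-C3 and N9-C7, and they close a five-membered ring made of N1, N6, N9, C7 and C3. N1 keeps its methyl group and C3 keeps the ring with the nitro group, so those two groups end up on neighbouring ring atoms. C7 keeps its hydrogen.

Note to self: the saddle point and the minima on both sides were optimised at B3LYP-D3(BJ)/def2-SVP. Every other level below is a single point on those geometries, with nothing reoptimised. What do I want to pin down? How high is the barrier at the level of the optimisation? What does each single-point level give for this saddle point? What reaction energy goes with each level? And how far does each barrier lie from the one at the level of the optimisation?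

The level is B3LYP-D3(BJ)/def2-SVP in the gas phase, the energies are given in electronic energy and a barrier is counted from the separated molecules, unless something else is named. The calculation gives the step a barrier of 13.0 kcal/mol at B3LYP-D3(BJ)/def2-SVP in the gas phase, in electronic energy, above the separated molecules.

Now the single points, one functional at a time, and within each one basis set after the other. The opening single point has a barrier of 12.0 kcal/mol at B3LYP-D3(BJ)/6-31G(d)//B3LYP-D3(BJ)/def2-SVP in the gas phase, in electronic energy, above the separated molecules. Moving on, the saddle point carries a barrier of 18.3 kcal/mol at M06-2X/6-311+G(d,p)//B3LYP-D3(BJ)/def2-SVP in the gas phase, in electronic energy, above the separated molecules. Next to it goes a barrier of 16.6 kcal/mol at M06-2X/6-31G(d)//B3LYP-D3(BJ)/def2-SVP in the gas phase, in electronic energy, above the separated molecules. The list of barriers closes with a barrier of 18.3 kcal/mol at ωB97X-D/6-311+G(d,p)//B3LYP-D3(BJ)/def2-SVP in the gas phase, in electronic energy, above the separated molecules.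

Now the reaction energies, in the same sequence. The computed starting entry is a reaction energy of -74.3 kcal/mol at B3LYP-D3(BJ)/def2-SVP in the gas phase, in electronic energy, between the separate, relaxed molecules of the two sides. Then comes a reaction energy of -75.5 kcal/mol at B3LYP-D3(BJ)/6-31G(d)//B3LYP-D3(BJ)/def2-SVP in the gas phase, in electronic energy, between the separate, relaxed molecules of the two sides. After that I note a reaction energy of -74.2 kcal/mol at M06-2X/6-311+G(d,p)//B3LYP-D3(BJ)/def2-SVP in the gas phase, in electronic energy, between the separate, relaxed molecules of the two sides. Beside it stands a reaction energy of -79.5 kcal/mol at M06-2X/6-31G(d)//B3LYP-D3(BJ)/def2-SVP in the gas phase, in electronic energy, between the separate, relaxed molecules of the two sides. The remaining entry is a reaction energy of -75.7 kcal/mol at ωB97X-D/6-311+G(d,p)//B3LYP-D3(BJ)/def2-SVP in the gas phase, in electronic energy, between the separate, relaxed molecules of the two sides.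

Back to the barriers for the shifts, level by level. Taking the opening single point to begin with, set against B3LYP-D3(BJ)/def2-SVP, B3LYP-D3(BJ)/6-31G(d)//B3LYP-D3(BJ)/def2-SVP moves the barrier, counted from the separated molecules, by 1.0 kcal/mol: the two values count as about the same; both barriers are in electronic energy in the gas phase. Next in line, set against B3LYP-D3(BJ)/def2-SVP, M06-2X/6-311+G(d,p)//B3LYP-D3(BJ)/def2-SVP raises the barrier, counted from the separated molecules, by 5.3 kcal/mol; both barriers are in electronic energy in the gas phase. For its partner level, set against B3LYP-D3(BJ)/def2-SVP, M06-2X/6-31G(d)//B3LYP-D3(BJ)/def2-SVP raises the barrier, counted from the separated molecules, by 3.6 kcal/mol; both barriers are in electronic energy in the gas phase. Closing the set, set against B3LYP-D3(BJ)/def2-SVP, ωB97X-D/6-311+G(d,p)//B3LYP-D3(BJ)/def2-SVP raises the barrier, counted from the separated molecules, by 5.3 kcal/mol; both barriers are in electronic energy in the gas phase.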